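Bonds to deal with in `CS[CH:8]=[C:4]=O.C1CO[CH:9]=[CH:7]C1>>CS[C@@H:8]1[C:4](=O)[C@H:9]2OCCC[C@@H:7]12`: C8-C7 and C4-C9 form, C8-C4 drops to a single bond, and C9-C7 drops to a single bond. As drawn, from left to right, this step is a [2+2] cycloaddition of a ketene with an alkene to a cyclobutanone. In the ketene, C4 is the middle carbon of the cumulated chain, double-bonded to C8 on one side and to its oxygen on the other. C8 is the end carbon of that chain and carries one hydrogen and the sulfur of a methylthio group. The alkene partner is a six-membered ring made of one oxygen, three methylene groups and the two alkene carbons. C9 is bonded to the ring oxygen and one hydrogen. C7 carries one hydrogen and a ring methylene group. In the product, a four-membered ring runs through C8, C4, C9 and C7, with C4 as its carbonyl carbon. That ring is fused to the six-membered ring at C9-C7. The carbonyl carbon has the oxygen-bearing C9 as a neighbour, and the sulfur-bearing C8 is bonded to C7. C8, C9 and C7 are stereocentres as drawn, each with one hydrogen. The geometries are those optimised in the gas phase, and a solvent model enters by single-point energies on them; every barrier is taken from the separated molecules; barriers are told in electronic energy, at B3LYP-D3(BJ)/def2-SVP. This step has a barrier of 19.7 kcal/mol in the gas phase and one of 16.3 kcal/mol in a conductor-like polarizable continuum model of acetonitrile; the shift with the change of medium is -3.4 kcal/mol. With 72 steps of this class counted, the shifts centre on a median of -3.5 kcal/mol, with eight of ten inside -5.8 kcal/mol to -1.8 kcal/mol; this step, itself counted, lies within that span. As for a further step of this class, take 3.5 kcal/mol off its barrier in the gas phase to estimate the one in the conductor-like model of acetonitrile, plus or minus 2.3 kcal/mol (so far does the span reach from its median); what the margin covers is the shift's spread among the counted steps, not a model's error; with 2.3 kcal/mol of margin on 3.5 kcal/mol, eight cases of ten share the sign of the shift, while its size runs from -5.8 kcal/mol to -1.8 kcal/mol. Carried out on this step, the rule gives 19.7 kcal/mol less 3.5 kcal/mol, that is 16.2 kcal/mol, and the calculation in the conductor-like model of acetonitrile has 16.3 kcal/mol; the two lie 0.1 kcal/mol apart, inside the margin; without the 3.5 kcal/mol of the rule the gap is 3.4 kcal/mol. B3LYP-D3(BJ)/def2-SVP puts this step's gas-phase barrier too low: on the same geometries ωB97M-V/def2-TZVP gives 27.4 kcal/mol.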